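Notes to self, this one step. Bonds to make in `C/[CH:7]=[CH:6]/[CH:2]=[CH2:9].Clc1ccc(C[CH:8]=[O:3])cc1>>C[C@@H:7]1[CH:6]=[CH:2][CH2:9][C@@H:8](Cc2ccc(Cl)cc2)[O:3]1`: C9-C8 and C7-O3. C9-C2, C6-C7 and C8-O3 each drop to a single bond, and C2-C6 rises to a double bond.

Reading the drawing: C9 is the methylene end of the open chain, and C7, at the other end, carries the methyl group. C8 is the carbonyl carbon, O3 is its oxygen, and C8 carries the chlorobenzyl group. The ring in the product has six members, in the order O3, C7, C6, C2, C9, C8, and its one remaining double bond is C2-C6.

The step drawn here, read from left to right, is a hetero-Diels-Alder reaction of a diene with a heterodienophile.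

The saddle point and the minima on both sides were optimised at B3LYP-D3(BJ)/def2-SVP. At the saddle point the reacting atoms form a ring of six atoms, and the shape is exo. Every other level here is a single point on those geometries, namely M06-2X/6-31G(d) and PBE0-D3(BJ)/def2-TZVP.

Two things to pin down for this one saddle point. What does a change of level do to the barrier? And how high is the barrier at each level?

Unless something else is named, barriers are counted from the separated molecules and given in electronic energy, in the gas phase, at B3LYP-D3(BJ)/def2-SVP.

From B3LYP-D3(BJ)/def2-SVP to M06-2X/6-31G(d)//B3LYP-D3(BJ)/def2-SVP the barrier, counted from the separated molecules, rises by 2.2 kcal/mol; both barriers are in electronic energy in the gas phase.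

Now the barriers, one level after another, for the climb from the two separate molecules up to the saddle point. On the geometries optimised at B3LYP-D3(BJ)/def2-SVP, the saddle point's and those of the minima on both sides, the barrier in electronic energy above the separated molecules in the gas phase comes to 15.3 kcal/mol at B3LYP-D3(BJ)/def2-SVP, 17.5 kcal/mol at M06-2X/6-31G(d) and 16.3 kcal/mol at PBE0-D3(BJ)/def2-TZVP.

Then the other end of the path, where the open chain and the carbonyl partner have become `C[C@@H]1C=CC[C@@H](Cc2ccc(Cl)cc2)O1`. At the geometry's home level the step comes with a reaction energy of -28.2 kcal/mol at B3LYP-D3(BJ)/def2-SVP in the gas phase, in electronic energy, between the separate, relaxed molecules of the two sides. Next in my notes stands a reaction energy of -35.0 kcal/mol at M06-2X/6-31G(d)//B3LYP-D3(BJ)/def2-SVP in the gas phase, in electronic energy, between the separate, relaxed molecules of the two sides. The remaining entry is a reaction energy of -31.2 kcal/mol at PBE0-D3(BJ)/def2-TZVP//B3LYP-D3(BJ)/def2-SVP in the gas phase, in electronic energy, between the separate, relaxed molecules of the two sides.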